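`CCOC(=O)[C:6](=[O:1])[CH2:5][Si:7](C)(C)C>>CCOC(=O)[C:6]([O:1][Si:7](C)(C)C)=[CH2:5]`

`C[Si:7](C)(C)[CH2:5][C:6](C1CC1)=[O:1]>>C[Si:7](C)(C)[O:1][C:6](C1CC1)=[CH2:5]`

The two reactions shown share their class: either one, taken from left to right as drawn, is a 1,3-shift of a silyl group from carbon to oxygen.

The two structures differ at one position: the group on C6 is an ethoxycarbonyl group in the ethoxycarbonyl member and a cyclopropyl ring in the cyclopropyl member. On the left-hand side of each reaction stands a ketone, with C6 as its carbonyl carbon, doubly bonded to O1, and with C5 as a methylene carbon that bears the trimethylsilyl group through Si7. On the right-hand side stands a silyl enol ether, with the trimethylsilyl group on oxygen and C5 as a terminal methylene carbon. The right-hand side has the Si7-O1 bond, which is absent on the left-hand side, and the Si7-C5 bond is lost. C5-C6 rises to a double bond, and C6-O1 drops to a single bond. The varied group sits directly on C6, an atom whose bonds change, on both sides of each reaction. It is attached through the ester carbonyl carbon in the ethoxycarbonyl member and through a carbon of the three-membered ring in the cyclopropyl member. Si7 is joined to C6 through C5 on the left-hand side and through O1 on the right-hand side.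

Which member has the lower, that is the more negative, reaction energy is said only for differences above 1.0 kcal/mol; structures are not part of the comparison: reactants and products are the gas-phase ones in both media; the four reaction energies are electronic energies, computed at B3LYP-D3(BJ)/def2-SVP; a reaction energy is, for both members, the difference between the reactant and the product, each at its lowest located minimum, left-hand side subtracted from right-hand side.

In the gas phase the ethoxycarbonyl member shows a reaction energy of -13.4 kcal/mol, the cyclopropyl member one of -5.8 kcal/mol: a difference of 7.6 kcal/mol, and the ethoxycarbonyl member lies lower.

For the reaction energy in a conductor-like polarizable continuum model of acetonitrile the calculation returns -10.3 kcal/mol for the ethoxycarbonyl member and -3.8 kcal/mol for the cyclopropyl member; the two differ by 6.5 kcal/mol, with the ethoxycarbonyl member the lower.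

The cyclopropyl member's reaction energy less the ethoxycarbonyl member's equals the energy of an exchange on paper, in which the cyclopropyl member's reaction runs forwards and the ethoxycarbonyl member's backwards.

Between the gas phase and the conductor-like model of acetonitrile the shifts in reaction energy are +3.1 kcal/mol for the ethoxycarbonyl member, +2.0 kcal/mol for the cyclopropyl member; the difference was +7.6 kcal/mol and becomes +6.5 kcal/mol: a change of 1.1 kcal/mol.

The count for this class covers 196 pairs built from 185 reactions: a reaction energy shifts by 1.9 kcal/mol in the median, a difference by 0.4 kcal/mol (sizes only); eight in ten differences change by 0.7 kcal/mol at most; of 145 pairs with a lower member in the gas phase, that member is still the lower in the conductor-like model of acetonitrile in 135, the other one in none, and the call is too close in 10; this pair was itself counted.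

On a further pair from this class, take the difference in the conductor-like model of acetonitrile to be its value in the gas phase: within 0.7 kcal/mol of that value eight times out of ten; of the 145 ranked pairs the ranking survives in 135; the 0.4 kcal/mol of a difference compares with 1.9 kcal/mol for a reaction energy on its own: at least double; what is measured is the change of medium, not the error of the continuum model.

Held against that rule, this pair's difference changes by 1.1 kcal/mol, outside the rule's 0.7 kcal/mol; the ethoxycarbonyl member stays the lower member, in the gas phase and in the conductor-like model of acetonitrile.

How often such an estimate holds was counted on some computed cases of the class; for further cases it may hold less often.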